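Notes to self, starting at the reactant end of the path with the whole labelled step in view: `COC(=O)c1ccc(/[C:1](=[N:5]\C)[N:3]=[N+:7]=[N-:8])cc1>>COC(=O)c1ccc(-[c:1]2[n:5](C)[n:8][n:7][n:3]2)cc1`. The step drawn here, read from left to right, is an azide-tetrazole ring closure.

Reading the left side atom by atom. C1 carries the benzene ring, a double bond to N5 and a single bond to N3. N5 carries the methyl group. N3, N7 and N8 form an unbranched chain of three nitrogens joined by double bonds as drawn, with a formal plus charge on N7 and a formal minus charge on N8. The ester group stands on the benzene ring opposite C1 and is drawn the same on both sides.

Now the right side. The product has a five-membered ring of one carbon and four nitrogens, and it carries no formal charges as drawn. The methyl group stays on N5 and the benzene ring stays on C1. Going round the ring, the atoms run C1, N5, N8, N7, N3. N8, the end of the chain, is now bonded to N5, so a ring closes.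

For the bonds, the bond orders are of Wiberg's kind, in the IAO basis and the charges are IAO charges. One bond forms, N5-N8, and it closes the ring. C1-N3 gains double-bond character, N5-C1 and N3-N7 each drop to a single bond, and N7-N8 is the remaining bond on my list to watch.

How many stages does the path run through? The path runs in one stage.

The level is B3LYP-D3(BJ)/def2-SVP in the gas phase and the energies are given in electronic energy, unless something else is named; a barrier is counted from the minimum at the reactant end of the path.

Atoms to look at now: N5 and N8. 1% into the stretch of the path in which the bonds change, the electronic energy at B3LYP-D3(BJ)/def2-SVP in the gas phase stands at 10.0 kcal/mol above the minimum at the reactant end of the path; N5-N8 is 2.52 Å long (bond order 0.12).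

Where does the transition state lie? The transition state comes at 32% of the stretch of the path in which the bonds change, and judged by how far the bond changes have come, the transition state is early.

How high is that point above the reactant end? The calculation gives a 13.1 kcal/mol barrier in electronic energy above the minimum at the reactant end of the path at B3LYP-D3(BJ)/def2-SVP in the gas phase. Beside it stands a 13.9 kcal/mol barrier in electronic energy above the minimum at the reactant end of the path at ωB97M-V/def2-TZVP//B3LYP-D3(BJ)/def2-SVP in the gas phase.

Look at N5 and N8 once more at the top of the path. 32% into the stretch of the path in which the bonds change, the electronic energy at B3LYP-D3(BJ)/def2-SVP in the gas phase stands at 13.1 kcal/mol above the minimum at the reactant end of the path; N5-N8 is 2.19 Å long (bond order 0.32). At 32% of that stretch the path is not yet at its end: the energy there lies 31.2 kcal/mol above the minimum at the product end of the path. The step has a reaction energy in electronic energy between the minima at the two ends of the path at B3LYP-D3(BJ)/def2-SVP in the gas phase that comes to -18.1 kcal/mol.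

And where along the stretch does N5-N8 reach its halfway mark? N5-N8 is half changed at 59% of the stretch of the path in which the bonds change.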